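In `C[CH2:7][C:6](=[O:2])/[C:4](N)=N\O>>[O+:2]#[C-:6].C[CH2:7]/[C:4](N)=N\O`, C7-C4 forms, C7-C6 breaks and C4-C6 breaks. A carbon-carbon bond forms, two carbon-carbon bonds break and a carbon-oxygen double bond becomes a triple bond: this step and the other members of its class, steps that start from one molecule, taken from two public data sets and computed anew, share this pattern of bonds. Membership goes by the changing bonds and by which of them share an atom, not by what else the molecule bears; the largest member has 10 non-hydrogen atoms.

The starting material is a ketone: the carbonyl carbon C6 carries O2 through a double bond and is bonded to two further carbons. One is C7, the methylene carbon of an ethyl group, which bears a methyl group and two hydrogens. The other is C4, the central carbon of an amidoxime, which bears an amino group and a double bond to a nitrogen carrying a hydroxyl group. C6 is the atom lost from the chain: it is bonded to both carbons in the reactant and to neither in the products. It leaves with O2 as carbon monoxide, drawn with a triple bond, a formal negative charge on C6 and a formal positive charge on O2. The other product is an amidoxime with a new C7-C4 bond, and C4 now bears the ethyl group where the carbonyl carbon stood. At the saddle point, three of the four labelled atoms form a ring and the other labelled atom lies outside it.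

On geometries from B3LYP-D3(BJ)/def2-SVP throughout: electronic energies in the gas phase, with barriers from the minimum at the reactant end of the path. This step's barrier reads 87.3 kcal/mol at B3LYP/def2-SVP and 86.5 kcal/mol at B3LYP-D3(BJ)/def2-SVP, a move by -0.8 kcal/mol. In its class, 37 steps computed alike, the same change comes to -0.8 kcal/mol in the median and to between -1.5 kcal/mol and 0.0 kcal/mol in eight of ten: this step lies inside that span. For a next step computed alike expect the barrier at B3LYP-D3(BJ)/def2-SVP within 0.8 kcal/mol of its barrier at B3LYP/def2-SVP plus the class's median: of the steps counted, eight of ten or more bear that out. This step itself: 87.3 kcal/mol at B3LYP/def2-SVP against 86.5 kcal/mol at B3LYP-D3(BJ)/def2-SVP, 0.8 kcal/mol apart; with the median added 86.5 kcal/mol, 0.0 kcal/mol apart: within the allowance. The 37 steps counted include this step.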